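Question: in the step `COC(=O)Oc1cc[n:4][c:1]([N:8]=[N+:5]=[N-:2])c1>>COC(=O)Oc1cc[n:4]2[c:1](c1)[n:8][n:5][n:2]2`, what happens between the azide group and the ring nitrogen beside it, and how high is the barrier?

The azide group sits on C1 of a pyridine ring and is bound there through N8, and C1 has the ring nitrogen N4 as its direct neighbour. The azide chain runs N8, N5, N2, with a formal plus charge on the central N5 and a formal minus charge on the terminal N2. In the reactant `COC(=O)Oc1cc[n:4][c:1]([N:8]=[N+:5]=[N-:2])c1`, N4 has two neighbours, both ring carbons, and bears no substituent. The methyl carbonate group is bound through an oxygen atom to the ring carbon para to N4, and one unsubstituted ring carbon lies between that carbon and C1. This group includes none of the labelled atoms and appears unchanged on both sides of the arrow.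

Walking along the chain from the terminal nitrogen gives N2, N5, N8, C1 and N4, which makes five atoms. A bond between the two ends of that walk therefore closes a five-membered ring, and this ring shares C1 and N4 with the six-membered ring. The product `COC(=O)Oc1cc[n:4]2[n:2][n:5][n:8][c:1]2c1` is exactly this fused bicycle, a tetrazole ring joined to the pyridine ring. Nothing leaves and nothing is added, so the step is an isomerisation. As drawn, one bond forms and none breaks. The terminal nitrogen N2 has one neighbour in the reactant and two in the product, while N4 goes from two neighbours to three. The formal charges of the azide group are absent from the product as drawn.

Each number in a solvent rests on single points at the gas-phase geometries, in electronic energy at B3LYP-D3(BJ)/def2-SVP, and is set against the gas phase; the barrier is counted from the minimum at the reactant end of the path; up to 0.5 kcal/mol counts as about the same. The ring closure has a barrier of 20.9 kcal/mol in the gas phase in the calculation. Acetonitrile lowers the barrier by 1.4 kcal/mol in the conductor-like model and lowers it by 2.2 kcal/mol in SMD. Toluene lowers the barrier by 0.7 kcal/mol in the conductor-like model and lowers it by 1.4 kcal/mol in SMD. Acetonitrile leaves the barrier 0.7 kcal/mol below where toluene leaves it, both in the conductor-like model. By charge is meant the IAO charge. The labelled atoms are the ring nitrogen N4, the ring carbon C1 and the three azide nitrogens N8, N5 and N2; at these atoms the new bond N4-N2 forms, C1-N8 gains double-bond character and N5-N2 drops in bond order. The labelled atoms bear 0.37 e less charge, whatever its sign, at the transition state than at the reactant end of the path. Take 100 steps computed alike whose labelled atoms bear over 0.10 e less charge, signs aside, at the transition state: acetonitrile in the conductor-like model lowers the barrier in 31 of them, leaves it about the same in 36 and raises it in 33; this step is among the 31 with the lower barrier; in SMD acetonitrile lowers this step's barrier.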